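What can be read off `C[C:1]#[N+:5][CH-:3][C:9](Cc1ccccc1)=[CH2:2]>>C[C:1]1=[N:5][CH:3]=[C:9](Cc2ccccc2)[CH2:2]1` begins with the groups on the reacting atoms. A methyl group sits on C1 and a benzyl group sits on C9; C3 carries one hydrogen, C2 carries two, and N5 carries none. The step drawn here, read from left to right, is a 1,5-electrocyclisation of a C-vinyl nitrile ylide.

In the reactant, `[CH2:2]=[C:9]([CH-:3][N+:5]#[C:1]C)Cc1ccccc1`, the five reacting atoms stand in an open chain that runs C1, N5, C3, C9, C2. C1 is triply bonded to N5, N5 is singly bonded to C3, C3 is singly bonded to C9, and C9 is doubly bonded to the methylene end, C2. The formal charges as drawn are plus on N5 and minus on C3. The product, `CC1=NC=C(Cc2ccccc2)C1`, carries no formal charge. Its ring has five members, four carbons and one nitrogen, and the methyl and benzyl groups stand on that ring as substituents.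

Setting the two drawings side by side, the two ends of the chain become bonded to each other. C1-C2 forms; it is the one new bond of the step, and it closes the chain into the ring. No bond breaks as drawn. The remaining changes in the drawings are changes of order. C1-N5 goes from a triple to a double bond. C9-C2 drops to a single bond. C3-C9 rises to a double bond. The link between C3 and N5 is drawn single on both sides.

Atom by atom, the product reads as follows. C1 is bonded to its methyl group, to N5 and to C2. C2 keeps its two hydrogens and now stands between C1 and C9. C9 keeps its benzyl group and is doubly bonded to C3, which keeps its one hydrogen and its link to N5. N5 has two neighbours in the ring, C1 and C3. The methyl-bearing C1 is thus one end of the new bond, and the benzyl-bearing C9 is directly bonded to its other end, C2. These are the atoms and bonds whose path the calculation follows from the saddle point down to both ends.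

A bond's progress is the share made of its change in Wiberg bond order from end to end of the path; the energies, electronic, in the gas phase, at B3LYP-D3(BJ)/def2-SVP, count from the minimum at the reactant end of the path. 13.1 kcal/mol is the barrier, -41.4 kcal/mol the reaction energy. The saddle point in numbers: C1-C2 2.40 Å (bond order 0.32). There the forming bond has come 26% of its way; in its class, 66 steps computed alike, the median is 25% and eight of ten lie between 24% and 25%: this step lies at the upper edge of that span, within a point of its end. Cut in two at their median reaction energy, -42.9 kcal/mol, these steps stand so: the more downhill half has its saddle points at a median of 24%, the other half at 25%: within a point of each other: in this class the two halves do not part; this step is of the less downhill half. Its class beside two others computed alike, in the order of their median reaction energies; each gives that median and the median of how far the bonds have come at the saddle points: this step's class, 66 steps: -42.9 kcal/mol, 25%; a [2+2] cycloaddition of two ketenes to a cyclobutane-1,3-dione, 68 steps: -27.8 kcal/mol, 39%; a 1,3-borotropic shift of an allylboron compound, 135 steps: +4.5 kcal/mol, 54%. A next step of this step's class has one point to allow for around the class's median: eight of ten or more of its steps keep within that. This step's reaction energy is better taken from ωB97M-V/def2-TZVP, which on the same geometries gives -50.4 kcal/mol. At ωB97M-V/def2-TZVP the median reaction energy for this step's class would be about -51 kcal/mol in place of -42.9 kcal/mol.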